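On seeing `Fc1ccccc1[C:3]#[N+:8][O-:4].C1CC1[C:6]#[CH:1]>>Fc1ccccc1-[c:3]1[n:8][o:4][cH:1][c:6]1C1CC1`, the forecaster reasoned that the ring would close in one transition state. As drawn, from left to right, this step is a 1,3-dipolar cycloaddition of a nitrile oxide to an alkyne. Partner A is `[O-:4][N+:8]#[C:3]c1ccccc1F`, which bears C3, O4 and N8, and partner B is `[CH:1]#[C:6]C1CC1`, which bears C1 and C6.

The drawing can be read atom by atom. In partner A, C3 carries the fluorophenyl ring and is joined to N8, which is joined to O4. In partner B, C6 carries the cyclopropyl group and is triple-bonded to C1, the terminal carbon with its hydrogen. The product is `Fc1ccccc1-[c:3]1[n:8][o:4][cH:1][c:6]1C1CC1`. C3-C6 forms and O4-C1 forms, and the new ring takes in C3, N8, O4, C1 and C6. The fluorophenyl ring and the cyclopropyl group end up on adjacent ring carbons, while C1 keeps its hydrogen and is bonded to O4.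

The forecaster argued that the fluorophenyl ring would spread the dipole somewhat and temper its reactivity. It reasoned that the ortho fluorine would add a slight twist and a weak inductive pull on C3. The forecaster reasoned that the cyclopropyl group on C6 would push electron density toward the terminal C1. It inferred that this polarization would favour C1 bonding to C3 in the electronic sense, and that the C3-C6 contact should be less advanced than for an unsubstituted partner. Even so, the forecaster concluded that C3-C6 should be shorter than O4-C1, with both contacts still long at the saddle point. It pictured the dipole bent little and the alkyne only slightly deformed, so the transition state should sit early. The forecaster thought that bringing two molecules together would cost entropy, and that this cost would carry the free-energy barrier above the electronic one.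

The calculation starts from the geometry of the saddle point. The optimised structure has C3-C6 at 2.22 Å at the transition state; the forecast of 2.22 Å for C3-C6 is exactly the calculated value and counts as a hit. The carbon-oxygen contact appears as O4-C1 at 2.27 Å, and the forecast of 2.40 Å for O4-C1 is 0.13 Å longer than the calculated value and counts as a hit. The closed ring carries C3-C6 at 1.44 Å at the product end of the path, beside O4-C1 at 1.34 Å.

Bond orders come next, and bond orders are Wiberg bond orders in the IAO basis, at B3LYP-D3(BJ)/def2-SVP. The bond order of C3-C6 at the transition state, 0.26, and that of O4-C1, 0.23, are about the same. Among the bonds already present in the reactants, the calculation shows N8-O4 with a bond order of 1.41 at the transition state, C3-N8 with a bond order of 2.08 and C6-C1 with a bond order of 2.56. On the progress of the forming bonds, C3-C6 has made 22% of its change in bond order, and O4-C1 has made 19% of its change in bond order. The two forming bonds have made 21% of their change in bond order on average, with a synchronicity of 0.94 at the transition state. At the transition state, C3-C6 and O4-C1 are about equally far along. As to where the saddle point lies on the path, the blind forecast that the transition state would be early holds: the saddle point is early.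

Geometry says where the saddle point lies; the price of getting there is a separate question. Turning to the energies, energies are given in free energy (harmonic, 1 M) at ωB97M-V/def2-TZVP//B3LYP-D3(BJ)/def2-SVP in the gas phase and a barrier is counted from the separated molecules, unless something else is named. A useful first cut divides the climb into what each partner pays to change shape and what the two regain from each other. The electronic distortion energy of partner B at B3LYP-D3(BJ)/def2-SVP in the gas phase, 6.9 kcal/mol, is smaller than that of partner A, 19.5 kcal/mol. Set against these two costs stands an electronic interaction energy of -15.1 kcal/mol between the two distorted partners at the transition state at B3LYP-D3(BJ)/def2-SVP in the gas phase. The 19.5 kcal/mol of electronic energy to distort partner A, the 6.9 kcal/mol of electronic energy to distort partner B and the electronic interaction energy of -15.1 kcal/mol between them add up to the barrier of 11.3 kcal/mol in electronic energy above the separated molecules at B3LYP-D3(BJ)/def2-SVP in the gas phase.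

The next question is what a surrounding continuum does to the climb. For toluene, the barrier, counted from the separated molecules, moves by 0.8 kcal/mol on the way from the gas phase into a conductor-like polarizable continuum model of toluene, at B3LYP-D3(BJ)/def2-SVP, in electronic energy: the two values count as about the same. With the second model of that solvent, the barrier, counted from the separated molecules, rises by 2.0 kcal/mol on the way from the gas phase into the SMD (solvation model based on density) continuum model of toluene, at B3LYP-D3(BJ)/def2-SVP, in electronic energy. For acetonitrile, the barrier, counted from the separated molecules, rises by 1.4 kcal/mol on the way from the gas phase into a conductor-like polarizable continuum model of acetonitrile, at B3LYP-D3(BJ)/def2-SVP, in electronic energy. With the second model, the barrier, counted from the separated molecules, rises by 1.9 kcal/mol on the way from the gas phase into the SMD (solvation model based on density) continuum model of acetonitrile, at B3LYP-D3(BJ)/def2-SVP, in electronic energy.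

Over the whole step the calculation arrives at a reaction energy of -66.5 kcal/mol between the separate, relaxed molecules of the two sides, in free energy (harmonic, 1 M) at ωB97M-V/def2-TZVP//B3LYP-D3(BJ)/def2-SVP in the gas phase. The last quantity is the height of the saddle point itself. Keeping the structures of the saddle point and of the minima on both sides as B3LYP-D3(BJ)/def2-SVP gave them, the barrier in free energy (harmonic, 1 M) above the separated molecules in the gas phase is 22.6 kcal/mol at B3LYP-D3(BJ)/def2-SVP, 26.4 kcal/mol at M06-2X/6-31G(d), 25.6 kcal/mol at PBE0-D3(BJ)/def2-TZVP, 29.3 kcal/mol at ωB97X-D/def2-TZVP and 26.6 kcal/mol at ωB97M-V/def2-TZVP. The blind forecast of 22.0 kcal/mol for the barrier in free energy (harmonic, 1 M) above the separated molecules at ωB97M-V/def2-TZVP//B3LYP-D3(BJ)/def2-SVP in the gas phase lies 4.6 kcal/mol under the calculated value.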